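The problem as it is set: propene `C=CC` and the alkynol `C#CC(C)(C)O` exchange two hydrogen atoms, `C[CH:4]=[CH2:6].CC(C)(O)[C:5]#[CH:1]>>C[C:4]#[CH:6].CC(C)(O)[CH:5]=[CH2:1]`. How high is the barrier, and what is the reaction energy? The energies are electronic energies at B3LYP-D3/TZVP in the gas phase, each side as the set optimised it, each molecule on its own: the energies and the saddle point come from the RGD1 data set, which assigned the saddle point to this reaction with a trained classifier and reports no path followed from it at a DFT level. Ours are the bond orders (Wiberg, IAO basis) and the IAO charges, at B3LYP-D3(BJ)/def2-SVP on the set's geometries.

Begin with the drawn structures. In propene, H4 sits on C4, the carbon that bears the methyl group, and H6 sits on the end carbon C6. In the alkynol, C5 bears the carbon with the hydroxyl group and C1 is the end carbon of the triple bond. In the products the former H4 is on C5 and the former H6 is on C1. That means C4-H4 breaks and C6-H6 breaks, while C5-H4 forms and C1-H6 forms. The six reacting atoms form a ring of six at the transition state.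

What would one expect from the structures alone? The forecaster reasoned that strong bonds from vinylic carbon to hydrogen would have to stretch. It reasoned that the propene carbons should begin to build a bent triple bond, and that the alkyne should have to bend to take up both hydrogens on one side. The forecaster argued that a double hydrogen transfer from a saturated donor should be costly enough, and that a vinylic donor should cost more. For H6, the forecaster reasoned that an end carbon hands over to an end carbon, so this transfer should be close to balanced. It expected the new bond to be marginally longer than the breaking one.

Now the height of the saddle point. The calculation gives a barrier above the separate reactants that comes to 50.4 kcal/mol. The blind forecast of 80.0 kcal/mol for the barrier came out 29.6 kcal/mol too high. Between the two sides there is a reaction energy of -3.9 kcal/mol. For the way back one finds a reverse barrier above the separate products that comes to 54.4 kcal/mol.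

Where does the saddle point lie between the two sides? The saddle point is central, and on average the four forming and breaking bonds stand at 50% of their change in bond order at the transition state. The optimised structure has 1.33 Å for C5-H4 and 1.39 Å for C1-H6 and 1.37 Å for C4-H4 and 1.35 Å for C6-H6. On the new bond to H6: the forecast of 1.39 Å for C1-H6 came out exactly right, which counts as a hit. As to its partner on propene, the forecast of 1.37 Å for C6-H6 came out 0.02 Å too long, which counts as a hit.

The answer: a barrier of 50.4 kcal/mol above the separate reactants at B3LYP-D3/TZVP; a reaction energy of -3.9 kcal/mol at B3LYP-D3/TZVP.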